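As drawn, the reaction is `C1[C@]23O[C@H](C(=C2)C)CC[C@H]([C@:6]3([CH2:9]C1(C)C)[O:2][C:1](=[O:7])C)C>>[OH:7][C:1](=[O:2])C.C1C[C@H]([C:6]2[C@@]3(C=C([C@H]1O3)C)CC(C)([CH:9]=2)C)C`. An acetate group sits on C6 through O2, and its carbonyl carbon C1 carries the carbonyl oxygen O7 and a methyl group. C6 is a ring carbon that bears no hydrogen. Its neighbour C9 is a ring methylene carbon, and H9 is one of the two hydrogens on C9. The other neighbour of C9 carries two methyl groups.

This is a loss of acetic acid from an acetate. One bond forms, O7-H9. Two bonds break, O2-C6 and C9-H9. In the acetic acid, C1-O7 becomes a single bond and C1-O2 turns into a double bond. In the other product, C6-C9 becomes a double bond.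

How far apart are the atoms of these three bonds at the saddle point, and where does H9 stand between C9 and O7? The saddle point shows O7-H9 measuring 1.45 Å and O2-C6 at 2.20 Å and C9-H9 at 1.24 Å. The reactant has C9-H9 of length 1.09 Å at the reactant end of the path and an O2-C6 distance of 1.47 Å at the path's reactant end. The product side has O7-H9 at 0.98 Å in the path's last minimum.

What do the bond orders say of the same picture? GFN2-xTB supplied the bond orders, of Wiberg's kind. The transition state has a bond order of 0.25 for O7-H9 at the saddle point, a bond order of 0.20 for O2-C6 and a bond order of 0.55 for C9-H9. The acetate unit shows a bond order of 1.43 for C1-O7 and a bond order of 1.50 for C1-O2. The two ring carbons show a bond order of 1.34 for C6-C9.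

How high is the step, and where does it finish? For the energies, counting starts at the minimum on the reactant side, in gas-phase electronic energy. The origin of both energies and geometries is a neural network potential named OrbMol v2. The potential imitates ωB97M-V/def2-TZVPD. Every electronic energy carries a correction from a small network trained on related steps at the potential's target DFT level. The calculation finds a 38.4 kcal/mol barrier. For the step as a whole, the computed result is an energy change of 4.8 kcal/mol between the minima at either end, with the products still together as one complex. The barrier rests on a single starting conformer. Zero-point energy is left out of the electronic energies, and a hydrogen moves in this step.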